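Which bonds have to be made and broken in `CN(C)C(=O)[C:9]1=[CH:7][C@H:8]2[CH:1]=[CH:4][C@@H:5]1[CH2:10][CH2:2]2>>CN(C)C(=O)[c:9]1[cH:7][cH:8][cH:1][cH:4][cH:5]1.[CH2:10]=[CH2:2]`, and what barrier does the calculation give for that change?

Two bonds have to be broken, C8-C2 and C5-C10, and no bond has to be made between atoms that are unbonded in the reactant. As drawn, from left to right, this step is a retro-Diels-Alder loss of an alkene from a bicyclooctadiene to an arene.

Look at the reactant frame. C8 and C5 are its two bridgeheads, each bearing one hydrogen, and three bridges join them. One bridge runs through C7 and C9, which are joined by a double bond: C7 stands on C8 and C9 stands on C5. Another runs through C1 and C4, also joined by a double bond: C1 stands on C8 and C4 stands on C5. The remaining bridge is saturated and consists of the two methylene carbons C10 and C2, joined by a single bond, with C10 on C5 and C2 on C8. C9 carries the dimethylamide group through its carbonyl carbon, and C7, C1 and C4 each bear one hydrogen. None of the bonds inside the dimethylamide group changes, and no atom carries a formal charge on either side.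

With C8-C2 and C5-C10 broken, the saturated bridge leaves as one unit, and C10-C2 rises to a double bond: the molecule that departs is ethene, `C=C`. C8-C7, C8-C1, C9-C5 and C5-C4, drawn single in the reactant, gain double-bond character. What is new in `CN(C)C(=O)[c:9]1[cH:7][cH:8][cH:1][cH:4][cH:5]1` is a benzene ring made of C9, C7, C8, C1, C4 and C5, with the dimethylamide group on C9 and one hydrogen on each of the other five carbons.

Counted from the reactant at its lowest located minimum: electronic energies, gas phase, geometries from B3LYP-D3(BJ)/def2-SVP throughout. 29.3 kcal/mol at B3LYP/def2-SVP, 28.1 kcal/mol at B3LYP-D3(BJ)/def2-SVP: this step's barrier moves by -1.2 kcal/mol between the two. Eight of ten of the 112 steps of its class computed alike show a move between -1.5 kcal/mol and -0.8 kcal/mol, with a median of -1.1 kcal/mol: this step lies inside that span. The barrier at B3LYP/def2-SVP with the class's median added came within 0.4 kcal/mol of the barrier at B3LYP-D3(BJ)/def2-SVP in eight of ten or more of these steps: allow for as much on a next step of the class. This step's own sum, 28.2 kcal/mol, misses its barrier at B3LYP-D3(BJ)/def2-SVP by 0.1 kcal/mol: within the allowance; without the median added the miss is 1.2 kcal/mol; this step is itself among the 112 steps counted.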